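`Clc1ccc(/[CH:8]=[S+:5]/[O-:7])cc1.Br[C:2]#[CH:4]>>Clc1ccc([C@@H:8]2[S:5][O:7][CH:4]=[C:2]2Br)cc1`

`Clc1ccc(/[CH:8]=[S+:5]/[O-:7])cc1.FC(F)(F)[C:2]#[CH:4]>>FC(F)(F)[C:2]1=[CH:4][O:7][S:5][C@@H:8]1c1ccc(Cl)cc1`

The two reactions shown share their class: either one, taken from left to right as drawn, is a 1,3-dipolar cycloaddition of a sulfine (a thiocarbonyl oxide) to an alkyne.

A bromine atom on C2 in the bromo member, a trifluoromethyl group on C2 in the trifluoromethyl member: that is the single change between the two structures. The left-hand side of each member holds two separate molecules. One is common to both: the sulfine, in which C8 carries a hydrogen and a para-chlorophenyl ring and is double-bonded to S5, while S5 bears O7, with a formal positive charge on S5 and a formal negative charge on O7. The other is a terminal alkyne, with a triple bond C2-C4, a hydrogen on C4 and the varied group on C2. The right-hand side of each member is one molecule with a ring of five atoms, running C8, S5, O7, C4, C2 and back to C8, and the formal charges are gone. Two bonds form, the same two in both members: C8-C2 and O7-C4. C8-S5 drops to a single bond, and C2-C4 is a double bond on the right-hand side. The varied group stands directly on C2 on both sides of each reaction: on an alkyne carbon at the left, on a ring carbon at the right, and in either place on an atom whose bonds change.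

Lower means more negative or less positive, and a lower member is named only where the two differ by more than 1.0 kcal/mol; the four reaction energies are electronic energies, computed for the gas phase; the structures of reactants and products were optimised once, at B3LYP-D3(BJ)/def2-SVP, and both levels use them; one definition serves both members: right-hand side less left-hand side, taken between the separate, relaxed molecules of the two sides.

At B3LYP-D3(BJ)/def2-SVP the reaction energy of the bromo member is -66.7 kcal/mol and that of the trifluoromethyl member -70.0 kcal/mol, so that the trifluoromethyl member lies 3.3 kcal/mol lower.

At B3LYP-D3(BJ)/def2-TZVP the bromo member shows a reaction energy of -49.5 kcal/mol, the trifluoromethyl member one of -50.8 kcal/mol; the trifluoromethyl member's reaction energy is the lower of the two, by 1.3 kcal/mol.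

Run the trifluoromethyl member's reaction forwards and the bromo member's backwards, on paper: the energy of that exchange is the trifluoromethyl member's reaction energy less the bromo member's.

The shifts from B3LYP-D3(BJ)/def2-SVP to B3LYP-D3(BJ)/def2-TZVP are +17.2 kcal/mol (the bromo member) and +19.2 kcal/mol (the trifluoromethyl member): the difference goes from -3.3 kcal/mol to -1.3 kcal/mol, a change of 2.0 kcal/mol.

In this class, where 566 pairs of 461 reactions are counted, the median sizes are 18.9 kcal/mol for the shift of a reaction energy and 0.6 kcal/mol for the change of a difference; in eight pairs out of ten the change stays at 1.3 kcal/mol or less; of 435 pairs with a lower member at B3LYP-D3(BJ)/def2-SVP, that member is still the lower at B3LYP-D3(BJ)/def2-TZVP in 389, the other one in none, and the call is too close in 46; this pair was itself counted.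

In the case of one more pair from this class, take the difference at B3LYP-D3(BJ)/def2-TZVP to be its value at B3LYP-D3(BJ)/def2-SVP: within 1.3 kcal/mol of that value eight times out of ten; the lower member stays the lower in 389 of 435 pairs that can be ranked; single reaction energies are shifted at least twice as much, 18.9 kcal/mol against 0.6 kcal/mol in the median; the 1.3 kcal/mol reflects how the differences scatter, not how accurate either level is.

Carried over unchanged, this pair's difference would be off by 2.0 kcal/mol, outside the 1.3 kcal/mol allowed; the trifluoromethyl member stays the lower member, at B3LYP-D3(BJ)/def2-SVP and at B3LYP-D3(BJ)/def2-TZVP.

How often such an estimate holds was counted on some computed cases of the class; for further cases it may hold less often.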